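`C[C:3]1(C)[CH:6]=[CH:1][CH:5]=[C:9](c2cccc(Cl)c2)[S:2]1>>C[C:3](C)=[CH:6]/[CH:1]=[CH:5]\[C:9](c1cccc(Cl)c1)=[S:2]`

`C[C:3]1(C)[CH:6]=[CH:1][CH:5]=[C:9](c2ccc(F)cc2)[S:2]1>>C[C:3](C)=[CH:6]/[CH:1]=[CH:5]\[C:9](c1ccc(F)cc1)=[S:2]`

One class holds both reactions shown: taken from left to right as drawn, either one is a six-electron ring opening of a 2H-thiopyran, in which the bond from sulfur to the saturated ring carbon breaks, to an open-chain thiocarbonyl compound with a cis middle double bond.

The 3-chlorophenyl member carries a 3-chlorophenyl group on C9 where the 4-fluorophenyl member carries a 4-fluorophenyl group, and this is the single change between the two structures. The left-hand side of each reaction is a six-membered ring of five carbon atoms and one sulfur atom, with two carbon-carbon double bonds and two methyl groups on its saturated carbon. Around the ring the atoms run S2, C3, C6, C1, C5, C9 and back to S2; C3 is the saturated carbon, and the double bonds are C6-C1 and C5-C9. The right-hand side of each reaction is an open chain, C3, C6, C1, C5, C9, S2, with the two methyl groups on C3 at one end and a thiocarbonyl group at the other. Between the two sides, S2-C3 breaks. S2-C9 rises to a double bond, as do C3-C6 and C1-C5; C6-C1 drops to a single bond, as does C5-C9. The changed group sits directly on C9, an atom whose bonds change, on both sides: on the left C9 is a ring carbon bonded to S2, and on the right it is the thiocarbonyl carbon. The halogen atom lies on the phenyl ring, away from the atoms whose bonds change: chlorine meta to the ring carbon joined to C9, fluorine para to it.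

Two reaction energies within 1.0 kcal/mol of each other are too close to call; otherwise the more negative one is named as the lower; for both members the reaction energy is taken between the reactant and the product, each at its lowest located minimum, right-hand side less left-hand side; what is compared throughout is the electronic reaction energy in the gas phase; structures are not part of the comparison: reactants and products are those optimised at B3LYP-D3(BJ)/def2-SVP for both levels.

Taken at B3LYP-D3(BJ)/def2-SVP, the reaction energy is 12.1 kcal/mol in the 3-chlorophenyl member's case and 13.3 kcal/mol in the 4-fluorophenyl member's; the 3-chlorophenyl member's reaction energy is the lower of the two, by 1.2 kcal/mol.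

The reaction energies at B3LYP-D3(BJ)/def2-TZVP are 11.4 kcal/mol (the 3-chlorophenyl member) and 13.1 kcal/mol (the 4-fluorophenyl member), so that the 3-chlorophenyl member lies 1.7 kcal/mol lower.

The difference, the 4-fluorophenyl member's reaction energy less the 3-chlorophenyl member's, is itself a reaction energy: that of a formal exchange, the 4-fluorophenyl member's reaction run forwards and the 3-chlorophenyl member's run backwards.

Between B3LYP-D3(BJ)/def2-SVP and B3LYP-D3(BJ)/def2-TZVP the shifts in reaction energy are -0.7 kcal/mol for the 3-chlorophenyl member, -0.2 kcal/mol for the 4-fluorophenyl member; that takes the difference from +1.2 kcal/mol to +1.7 kcal/mol: a change of 0.5 kcal/mol.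

For 263 counted pairs from 242 reactions of the class, a reaction energy shifts by 0.6 kcal/mol in the median, a difference by 0.4 kcal/mol (sizes only); eight in ten differences change by 0.7 kcal/mol at most; of 222 pairs with a lower member at B3LYP-D3(BJ)/def2-SVP, that member is still the lower at B3LYP-D3(BJ)/def2-TZVP in 216, the other one in none, and the call is too close in 6; this pair is one of the pairs counted for the class.

Looking ahead to the next pair of this class, take the difference as it stands at B3LYP-D3(BJ)/def2-SVP and use that value at B3LYP-D3(BJ)/def2-TZVP: eight pairs out of ten stay within 0.7 kcal/mol; the ranking is kept in 216 of 222 ranked pairs; one reaction energy alone shifts by 0.6 kcal/mol in the median, more than the 0.4 kcal/mol of a difference but short of double; the counts compare one setting with the other and give no verdict on either level.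

This pair: a change of 0.5 kcal/mol in the difference, within the 0.7 kcal/mol that covers eight pairs in ten; the 3-chlorophenyl member stays the lower member, at B3LYP-D3(BJ)/def2-SVP and at B3LYP-D3(BJ)/def2-TZVP.

How often such an estimate holds was counted on some computed cases of the class; for further cases it may hold less often.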